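`c1ccc([C:1]#[N+:5][CH2-:8])cc1.FC(F)(F)C[C:6]#[CH:9]>>FC(F)(F)C[C:6]1=[CH:9][C:1](c2ccccc2)=[N:5][CH2:8]1`

`c1ccc([C:1]#[N+:5][CH2-:8])cc1.FC[C:6]#[CH:9]>>FC[C:6]1=[CH:9][C:1](c2ccccc2)=[N:5][CH2:8]1`

As drawn, from left to right, either reaction is a 1,3-dipolar cycloaddition of a nitrile ylide to an alkyne.

Both the trifluoromethyl member and the fluoro member start from one and the same nitrile ylide, `[CH2-:8][N+:5]#[C:1]c1ccccc1`. Its reacting part is a chain of three atoms: C1 carries a phenyl ring and is triple-bonded to N5, and N5 is bonded to the methylene carbon C8. As drawn, N5 has the formal positive charge and C8 the formal negative charge. The partner in each case is a terminal alkyne, with C9 as the end carbon bearing one hydrogen and C6 as the inner alkyne carbon. The trifluoromethyl member uses `C#CCC(F)(F)F`, and the fluoro member uses `C#CCF`.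

The bond changes are the same in both reactions. C1-C9 forms and C8-C6 forms, so the two ends of the ylide close onto the two alkyne carbons. C9-C6 is triple in the alkyne and double in the product. No bond is drawn as breaking outright.

The one thing changed is on the side chain. C6 carries a methylene carbon in both alkynes, and that carbon is outside the reacting atoms. In the trifluoromethyl member it bears a trifluoromethyl group, and in the fluoro member it bears a single fluorine. Either way, the changed group sits on the carbon next to C6, an atom that gains a new bond.

The products are `FC(F)(F)CC1=CC(c2ccccc2)=NC1` and `FCC1=CC(c2ccccc2)=NC1`. Each is a five-membered ring holding one nitrogen, with a carbon-nitrogen double bond at the phenyl-bearing carbon, a carbon-carbon double bond at the carbon bearing the side chain, and one ring methylene. The side chain comes through as it went in.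

Two barriers that lie 1.0 kcal/mol or less apart count as too close to call; no structure is optimised anew for either level: the geometries are those of B3LYP-D3(BJ)/def2-SVP; either member's barrier starts from the separated molecules; the barriers are given in electronic energy, in the gas phase.

At B3LYP-D3(BJ)/def2-SVP the barrier is 4.6 kcal/mol for the trifluoromethyl member and 2.6 kcal/mol for the fluoro member: the fluoro member has the lower barrier, by 2.0 kcal/mol.

The barriers at B3LYP-D3(BJ)/def2-TZVP are 6.1 kcal/mol for the trifluoromethyl member and 3.9 kcal/mol for the fluoro member, a gap of 2.2 kcal/mol with the fluoro member as the lower.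

Between B3LYP-D3(BJ)/def2-SVP and B3LYP-D3(BJ)/def2-TZVP the two barriers move by +1.5 kcal/mol (the trifluoromethyl member) and +1.3 kcal/mol (the fluoro member); the fluoro member's barrier less the trifluoromethyl member's makes a gap of -2.0 kcal/mol before the change and of -2.2 kcal/mol after, a move of 0.2 kcal/mol.

Over 136 counted pairs, made of 153 reactions of this class, the median size of a barrier's move is 1.6 kcal/mol, that of a gap's move 0.3 kcal/mol; 0.6 kcal/mol or less is the move of eight gaps in ten; the order that is called at B3LYP-D3(BJ)/def2-SVP, in 99 pairs, stands at B3LYP-D3(BJ)/def2-TZVP in 87, is turned round in none and is too close to call in 12; this pair is among those counted.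

Should a further pair of this class come up, the estimate of the gap at B3LYP-D3(BJ)/def2-TZVP is the gap at B3LYP-D3(BJ)/def2-SVP, to within 0.6 kcal/mol in eight cases of ten; a single barrier is another matter: its median move, 1.6 kcal/mol, is at least twice the gap's, 0.3 kcal/mol; what is counted is what the change of level does to a pair's gap, not the error of either level.

Here the gap moves by 0.2 kcal/mol, which is within the allowance of 0.6 kcal/mol; the order of the two holds, with the fluoro member the lower at B3LYP-D3(BJ)/def2-SVP as at B3LYP-D3(BJ)/def2-TZVP.

How often such an estimate holds was counted on some computed cases of the class; for further cases it may hold less often.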